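`N/[C:5](=N/O)[CH:7](N)[C-:4]=[NH2+:8]`

Bonds that change in the skeleton: C5-C4 forms and C5-C7 breaks. That is the whole skeleton change, read straight off `N/[C:5](=N/O)[CH:7](N)[C-:4]=[NH2+:8]>>N[C:5](=N/O)/[C:4]([NH2:8])=[CH:7]/N`.

In the reactant `N/[C:5](=N/O)[CH:7](N)[C-:4]=[NH2+:8]`, C5 is the carbon that carries an amino group and the double bond to the nitrogen bearing the hydroxyl group. It hangs on C7, which also holds an amino group and one hydrogen. C7 is joined to C4, drawn with a negative formal charge and a double bond to N8, which is drawn positive with two hydrogens. In the product `N[C:5](=N/O)/[C:4]([NH2:8])=[CH:7]/N`, C5 and everything attached to it sits on C4, so the group has moved from one carbon to its neighbour. The formal charges are gone. C4-C7 rises to a double bond, and C4-N8 drops to a single bond.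

At the saddle point the reacting atoms C4, C5 and C7 form a ring of three atoms.

The geometries of the saddle point and of the minima on both sides were optimised at B3LYP-D3(BJ)/def2-SVP; the other levels are single points on those geometries. Questions for myself: how high is the climb at the geometry's own level? How much does the number move when the level is changed? What does the reaction energy do alongside?

Convention for these notes: energies are given in electronic energy at B3LYP-D3(BJ)/def2-SVP in the gas phase, unless something else is named, and a barrier is counted from the minimum at the reactant end of the path.

For the shift of C5 the calculation gives a barrier in electronic energy above the minimum at the reactant end of the path at B3LYP-D3(BJ)/def2-SVP in the gas phase that comes to 23.8 kcal/mol. Going on to the product minimum, the calculation gives a reaction energy in electronic energy between the minima at the two ends of the path at B3LYP-D3(BJ)/def2-SVP in the gas phase that comes to -40.5 kcal/mol.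

Next level. Here the calculation gives a barrier in electronic energy above the minimum at the reactant end of the path at M06-2X/def2-TZVP//B3LYP-D3(BJ)/def2-SVP in the gas phase that comes to 24.8 kcal/mol. As for the shift, set against B3LYP-D3(BJ)/def2-SVP, M06-2X/def2-TZVP//B3LYP-D3(BJ)/def2-SVP moves the barrier, counted from the minimum at the reactant end of the path, by 1.0 kcal/mol, which counts as about the same, both in electronic energy in the gas phase. For the reaction energy the calculation gives a reaction energy in electronic energy between the minima at the two ends of the path at M06-2X/def2-TZVP//B3LYP-D3(BJ)/def2-SVP in the gas phase that comes to -38.0 kcal/mol.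

Third level. The calculation gives a barrier in electronic energy above the minimum at the reactant end of the path at ωB97M-V/def2-TZVP//B3LYP-D3(BJ)/def2-SVP in the gas phase that comes to 26.7 kcal/mol. The calculation also gives a reaction energy in electronic energy between the minima at the two ends of the path at ωB97M-V/def2-TZVP//B3LYP-D3(BJ)/def2-SVP in the gas phase that comes to -35.8 kcal/mol. As for the shift, set against B3LYP-D3(BJ)/def2-SVP, ωB97M-V/def2-TZVP//B3LYP-D3(BJ)/def2-SVP raises the barrier, counted from the minimum at the reactant end of the path, by 2.9 kcal/mol, both in electronic energy in the gas phase.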